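`COC(=O)[C:7]1=[C:6](CC#N)[CH2:1][O:3][C:9](=O)[CH2:8]1`

A: The ester group sits on C7 and the cyanomethyl group on C6, and these two carbons carry the ring double bond. The ring has six atoms: C7, C6, C1, O3, C9 and C8. C8 is a methylene joining C7 to the carbonyl carbon C9, and C1 is a methylene joining C6 to the ring oxygen O3. The step as drawn is `COC(=O)[C:7]1=[C:6](CC#N)[CH2:1][O:3][C:9](=O)[CH2:8]1>>COC(=O)[C:7]([C:6](CC#N)=[CH2:1])=[CH2:8].O=[C:9]=[O:3]`.

As drawn, from left to right, this step is a retro-hetero-Diels-Alder loss of carbon dioxide from a 3,6-dihydro-2-pyranone to a diene.

B: Which bonds change?

A: C8-C9 and C1-O3 break. C8-C7 rises to a double bond, C6-C1 rises to a double bond, C7-C6 drops to a single bond and O3-C9 rises to a double bond.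

B: What would one expect from the structures alone?

A: The forecaster reasoned that the substituents would matter only slightly with neither group on a breaking bond. The forecaster argued that two sigma bonds would have to break with only partial repayment from the forming pi bonds. It expected the barrier to sit below that of a hydrocarbon analogue, because departing carbon dioxide would be exceptionally stable and the lone pair of the ring oxygen would assist cleavage of the carbon-oxygen bond.

B: And the energy of the two sides?

A: The forecaster reasoned that two sigma bonds would be traded for a carbon-oxygen pi bond and a carbon-carbon pi bond. It expected the products to lie above the reactant, since the entropy gain would not appear in an electronic energy.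

B: How high is the climb in the calculation?

A: First the convention: energies are given in electronic energy at ωB97M-V/def2-TZVP//B3LYP-D3(BJ)/def2-SVP in the gas phase, unless something else is named, and a barrier is counted from the reactant at its lowest located minimum. The saddle point then stands at a barrier of 50.0 kcal/mol in electronic energy above the reactant at its lowest located minimum at ωB97M-V/def2-TZVP//B3LYP-D3(BJ)/def2-SVP in the gas phase.

The blind forecast of 37.0 kcal/mol for the barrier in electronic energy above the reactant at its lowest located minimum at ωB97M-V/def2-TZVP//B3LYP-D3(BJ)/def2-SVP in the gas phase lies 13.0 kcal/mol under the calculated value.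

B: Can the count begin anywhere else?

A: Counting from the path itself gives a barrier of 48.9 kcal/mol in electronic energy above the minimum at the reactant end of the path at ωB97M-V/def2-TZVP//B3LYP-D3(BJ)/def2-SVP in the gas phase.

B: What do other levels give on the same geometries?

A: With the saddle point and the minima on both sides kept as optimised at B3LYP-D3(BJ)/def2-SVP, the barrier in electronic energy above the reactant at its lowest located minimum in the gas phase comes to 44.7 kcal/mol at B3LYP-D3(BJ)/def2-SVP, 43.5 kcal/mol at B3LYP-D3(BJ)/6-31G(d), 41.4 kcal/mol at B3LYP-D3(BJ)/def2-TZVP, 53.5 kcal/mol at M06-2X/6-31G(d) and 50.0 kcal/mol at ωB97M-V/def2-TZVP.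

B: And against the level of the geometries themselves?

A: Going from B3LYP-D3(BJ)/def2-SVP to B3LYP-D3(BJ)/6-31G(d)//B3LYP-D3(BJ)/def2-SVP, in electronic energy in the gas phase, lowers the barrier, counted from the reactant at its lowest located minimum, by 1.2 kcal/mol. The next comparison is this: going from B3LYP-D3(BJ)/def2-SVP to B3LYP-D3(BJ)/def2-TZVP//B3LYP-D3(BJ)/def2-SVP, in electronic energy in the gas phase, lowers the barrier, counted from the reactant at its lowest located minimum, by 3.3 kcal/mol. The remaining one is of another functional: going from B3LYP-D3(BJ)/def2-SVP to M06-2X/6-31G(d)//B3LYP-D3(BJ)/def2-SVP, in electronic energy in the gas phase, raises the barrier, counted from the reactant at its lowest located minimum, by 8.8 kcal/mol.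

B: What happens with a continuum around the molecule?

A: Two models were applied to each medium. Going from the gas phase to a conductor-like polarizable continuum model of acetonitrile at B3LYP-D3(BJ)/def2-SVP, in electronic energy, lowers the barrier, counted from the reactant at its lowest located minimum, by 2.2 kcal/mol, and going from the gas phase to the SMD (solvation model based on density) continuum model of acetonitrile at B3LYP-D3(BJ)/def2-SVP, in electronic energy, lowers the barrier, counted from the reactant at its lowest located minimum, by 1.8 kcal/mol. For the other medium, going from the gas phase to a conductor-like polarizable continuum model of toluene at B3LYP-D3(BJ)/def2-SVP, in electronic energy, moves the barrier, counted from the reactant at its lowest located minimum, by 1.0 kcal/mol, which counts as about the same, and going from the gas phase to the SMD (solvation model based on density) continuum model of toluene at B3LYP-D3(BJ)/def2-SVP, in electronic energy, moves the barrier, counted from the reactant at its lowest located minimum, by 0.4 kcal/mol, which counts as about the same.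

B: Where does the step lead?

A: The step shows a -2.2 kcal/mol reaction energy in electronic energy between the minima at the two ends of the path at ωB97M-V/def2-TZVP//B3LYP-D3(BJ)/def2-SVP in the gas phase. It also shows a -0.9 kcal/mol reaction energy in electronic energy between the minima at the two ends of the path at B3LYP-D3(BJ)/def2-SVP in the gas phase. It further shows a 2.6 kcal/mol reaction energy in electronic energy between the separate, relaxed molecules of the two sides at ωB97M-V/def2-TZVP//B3LYP-D3(BJ)/def2-SVP in the gas phase.

The blind forecast of 8.0 kcal/mol for the reaction energy in electronic energy between the separate, relaxed molecules of the two sides at ωB97M-V/def2-TZVP//B3LYP-D3(BJ)/def2-SVP in the gas phase lies 5.4 kcal/mol over the calculated value.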